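I start with the bonds, and I want the whole step in front of me: `CC(C)[C@H]1Cc2o/c(=N\c3ccccc3)sc2[C:3](=[O:5])C1.[RuH:1]<-1<-2<-3<-4<-5<-6([O]CC[NH:4]6C)<-[cH]6[c]1(C)[cH]2[c]3(C)[cH]4[c]65C>>CC(C)[C@H]1Cc2o/c(=N\c3ccccc3)sc2[C@H:3]([OH:5])C1.[Ru:1]1<-2<-3<-4<-5<-6([N:4](C)CC[O]1)<-[c]1(C)[cH]6[c]2([cH]5[c]4([cH]31)C)C`. In the drawing C3-H1 and O5-H4 form while Ru1-H1 and N4-H4 break. I can name the event in one line. The drawing shows a transfer of two hydrogens, one from ruthenium and one from nitrogen, to a carbonyl group. Now I read the two partners. The first partner is a ketone: C3 carries O5, and C3 sits in a six-membered carbon ring. That ring is fused to a five-membered ring holding oxygen and sulfur, and the ring carbon between those two atoms bears a phenylimino group. The six-membered ring also bears an isopropyl group. The second partner is the metal complex. At the start Ru1 carries mesitylene and an amino alkoxide. N4 bears a methyl group and H4, and it is bonded to Ru1. A two-carbon chain links N4 to the oxygen on Ru1, which makes a five-membered chelate ring. H1 sits on Ru1. The source of the coordinates and energies is OrbMol v2 (a neural network potential). What does the drawing leave open? Do the partners stay as one unit? The two drawn molecules make up a single complex at the start and at the end. What can I say of the shape in the starting form and in the final form? No bond lengths are given for the start and the end, as too few were checked. That leaves the saddle point, and how far each hydrogen has travelled there. Does H1 travel in step with H4? I track H1 first: at the top of the barrier C3-H1 reads 1.20 Å, and at the top of the barrier Ru1-H1 reads 1.97 Å. Then H4: at the top of the barrier N4-H4 reads 1.17 Å, and O5-H4 is 1.33 Å at the top of the barrier. Now the frame around them: O5-C3 is 1.34 Å at the top of the barrier, and Ru1-N4 is 2.10 Å at the top of the barrier. I check the line each hydrogen travels along: the angle Ru1-H1-C3 measures 152° at the top of the barrier, and at the top of the barrier the angle N4-H4-O5 comes to 173°. At the transition state the hydride lies nearer to carbon than to the metal but still bridges both, and the proton is on the move. Does the path stop anywhere on the way? The path runs through to the alcohol, and it is less sure that no ion pair, with the hydride alone moved, lies on the way behind a saddle point of its own. What does the climb cost? OrbMol v2 approximates ωB97M-V/def2-TZVPD; a small network taught at that level on like steps corrected its electronic energies. I turn to the profile now. Energies are gas-phase electronic energy, measured from the first minimum. I read a climb of 21.0 kcal/mol to the saddle point. The barrier starts from a single arrangement and conformer of the partners, and a lower one may exist. The step ends 8.4 kcal/mol above its start, which leaves 12.6 kcal/mol for the reverse step. Electronic energies hold no zero-point energy, while a hydrogen moves in this step.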